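The ring of atoms in which the bonds change can be read from the labelled reaction `C[N:5]=[N+:4]=[N-:1].C1COC([C:9]#[N:7])O1>>C[n:5]1[n:4][n:1][n:7][c:9]1C1OCCO1`. As drawn, from left to right, this step is a 1,3-dipolar cycloaddition of an organic azide to a cyano group. In the azide `C[N:5]=[N+:4]=[N-:1]` a methyl group stands on N5, and the chain runs from N5 through N4 to the terminal N1. The partner `[N:7]#[C:9]C1OCCO1` carries a cyano group, C9 triply bonded to N7, on a five-membered ring that holds two oxygen atoms. Two bonds form, N5-C9 and N1-N7, so the two ends of the azide chain join the two ends of the cyano group. At the saddle point the reacting atoms N5, N4, N1, N7 and C9 form a ring of five atoms. In the product `C[n:5]1[n:4][n:1][n:7][c:9]1C1OCCO1` the methyl group stands on N5, and C9 carries the oxygen-bearing ring.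

This saddle point and the minima on both sides were optimised at B3LYP-D3(BJ)/def2-SVP in the gas phase. The other two levels, B3LYP/def2-SVP and M06-2X/6-31G(d), are single points on those structures. Which way does the barrier shift at each of these two levels, and by how much? How high is it at each of the three? And what reaction energy does each level give? Unless the sentence names something else, read every energy as electronic energy at B3LYP-D3(BJ)/def2-SVP in the gas phase and every barrier as measured from the separated molecules.

B3LYP/def2-SVP shares its basis set with the level of the optimisation. With B3LYP-D3(BJ)/def2-SVP as the reference, B3LYP/def2-SVP//B3LYP-D3(BJ)/def2-SVP gives a barrier, counted from the separated molecules, that is 5.4 kcal/mol higher, in electronic energy in the gas phase. Next comes the second shift. With B3LYP-D3(BJ)/def2-SVP as the reference, M06-2X/6-31G(d)//B3LYP-D3(BJ)/def2-SVP gives a barrier, counted from the separated molecules, that is 3.6 kcal/mol higher, in electronic energy in the gas phase. Now the barriers themselves, level by level. With the saddle point and the minima on both sides kept as optimised at B3LYP-D3(BJ)/def2-SVP, the barrier in electronic energy above the separated molecules in the gas phase comes to 15.9 kcal/mol at B3LYP-D3(BJ)/def2-SVP, 21.3 kcal/mol at B3LYP/def2-SVP and 19.5 kcal/mol at M06-2X/6-31G(d).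

The two ends of the step remain, the separate molecules `CN=[N+]=[N-]` and `N#CC1OCCO1` on one side and `Cn1nnnc1C1OCCO1` on the other. The calculation assigns this step a reaction energy that comes to -36.0 kcal/mol in electronic energy between the separate, relaxed molecules of the two sides at B3LYP-D3(BJ)/def2-SVP in the gas phase. A single point on those minima brings a reaction energy that comes to -30.3 kcal/mol in electronic energy between the separate, relaxed molecules of the two sides at B3LYP/def2-SVP//B3LYP-D3(BJ)/def2-SVP in the gas phase. The other single point brings a reaction energy that comes to -41.3 kcal/mol in electronic energy between the separate, relaxed molecules of the two sides at M06-2X/6-31G(d)//B3LYP-D3(BJ)/def2-SVP in the gas phase. Outside that comparison, ωB97M-V/def2-TZVP, which benchmarks usually find more accurate, gives this step a barrier of 21.7 kcal/mol and a reaction energy of -37.0 kcal/mol on the same geometries.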